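The case discussed here begins with what a forecaster could and could not see: the drawn structures and the bonds that change were in view, and no number of the calculation was. The reaction as drawn is `CNC(=O)COc1ccc2nccc([S:3][C:2]3CCC3)c2c1.O=S(=O)(c1ccccc1)[CH:8]=[CH2:4]>>CNC(=O)COc1ccc2nccc([S:3][C:2]3([CH2:4][CH:8]S(=O)(=O)c4ccccc4)CCC3)c2c1`. In the substrate, the radical centre C2 lies in a four-membered ring and is bonded to S3. In the phenyl vinyl sulfone, C4 is the terminal carbon of the double bond, and C8 carries the sulfonyl group. C2-C4 forms, C4-C8 falls to a single bond, and the product carries its radical centre on C8.

In kind, the step is an attack of a carbon radical on an alkene with an acceptor group.

The forecaster reasoned that sulfur donation and the alkyl substituents would make C2 nucleophilic. It reasoned that the sulfonyl group would lower the acceptor orbital of the alkene. Charge transfer toward the sulfone should then assist the transition state. Attack at the unsubstituted end of the alkene should help as well. The forecaster expected an opposing cost from delocalisation onto sulfur, which would stabilise the reactant radical and would be lost on addition. The product radical was thought to gain only slight help from the sulfonyl group. Contacts between the partners in the gas phase should also have to loosen as the reacting carbons came into position, and that loosening would raise the barrier. The forecaster judged that these opposing factors would together fix its estimate of the barrier. It expected a clearly exothermic step and therefore an early transition state. The forming bond should then remain long, and the forecaster thought it would be only slightly tighter than in the usual early geometry.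

OrbMol v2 (a neural network potential) supplied energies and coordinates.

The measure is gas-phase electronic energy, from the complex of the two partners.

For the addition, the calculation gives a barrier of 8.7 kcal/mol. The barrier counts from one arrangement and conformer of the partners, and a lower one is not ruled out.

The blind forecast of 9.0 kcal/mol for the barrier came out 0.3 kcal/mol too high.

The step as a whole comes out at a -15.9 kcal/mol reaction energy between the two end minima.

Turning to the geometries, the alkene bond of the sulfone appears with C4-C8 measuring 1.32 Å at the reactant end, C4-C8 measuring 1.36 Å at the saddle and C4-C8 measuring 1.48 Å at the path's end. The bond between sulfur and the radical carbon appears with S3-C2 of length 1.72 Å in the path's first minimum, S3-C2 measuring 1.75 Å at the saddle point and S3-C2 measuring 1.82 Å in the path's last minimum. The new bond between the partners appears with C2-C4 at 1.54 Å at the product end and C2-C4 measuring 2.20 Å at the saddle point.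

The forecast of 2.28 Å for C2-C4 ended up 0.08 Å too long. The potential was built to copy ωB97M-V with def2-TZVPD.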